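Two molecules, the diene `[CH2:1]=[CH:7][CH:3]=[CH2:9]` and the bromine-bearing aldehyde `O=C[C:5](Br)=[CH2:8]`, are the starting structures of both paths, and both paths run through the same change of bonds: `[CH2:1]=[CH:7][CH:3]=[CH2:9].O=C[C:5](Br)=[CH2:8]>>O=C[C@@:5]1(Br)[CH2:9][CH:3]=[CH:7][CH2:1][CH2:8]1`. Read the labels along the diene: C1 and C9 are its two terminal methylene carbons, C7 and C3 its two inner carbons. In the other molecule, C8 is the methylene end of the double bond, and C5 is the carbon that carries the bromine atom and the aldehyde group. Two bonds form, C1-C8 and C9-C5, and these close a ring of six atoms. C7-C3 rises to a double bond, while C1-C7, C3-C9 and C8-C5 each drop to a single bond.

The bonds are thus the same on both sides of the fork. What differs is the approach on each path, exo for one and endo for the other; as drawn, the exo path ends in `O=C[C@@:5]1(Br)[CH2:9][CH:3]=[CH:7][CH2:1][CH2:8]1`, the endo path in `O=C[C@:5]1(Br)[CH2:9][CH:3]=[CH:7][CH2:1][CH2:8]1`. These two structures carry opposite marks of configuration at C5 and are otherwise drawn alike. They are mirror images, and the hand drawn is arbitrary, since each path gives both enantiomers. What barrier does each path have, and what separates the two transition states?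

Take the exo path, at its transition state. The reacting atoms form a ring of six atoms there, and the aldehyde's carbonyl group is s-cis to the reacting C8-C5 double bond. How far has each new bond come on this path? The bond orders are of Wiberg's kind, in the IAO basis and the charges are IAO charges, at B3LYP-D3(BJ)/def2-SVP. Two distances carry the answer. C9-C5 at the exo transition state, 2.65 Å, is longer than C1-C8, 2.02 Å. In terms of progress, at the exo transition state, C9-C5 is less advanced than C1-C8.

The endo path has a ring of the same six reacting atoms at its transition state, with the carbonyl group again s-cis and the same two bonds in the making. What relation do its two distances stand in? C1-C8 at the endo transition state, 2.02 Å, is shorter than C9-C5, 2.67 Å, and at the endo transition state, C9-C5 is less advanced than C1-C8.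

Where along the way from the starting molecules to the product does each transition state stand? The transition state is early in both paths.

How high is each barrier? Both paths begin from the same two molecules, and their barriers stand on one common scale. Unless something else is named, an energy here is an electronic energy at ωB97M-V/def2-TZVP on geometries from B3LYP-D3(BJ)/def2-SVP in the gas phase, and a barrier is counted from the separated molecules. For the two paths at hand, going from the exo path to the endo path lowers the barrier in electronic energy above the separated molecules at ωB97M-V/def2-TZVP//B3LYP-D3(BJ)/def2-SVP in the gas phase by 1.2 kcal/mol, from 16.8 kcal/mol to 15.6 kcal/mol. On these barriers, the endo path is favoured over the exo path, of the paths computed.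

What sets the two transition states apart? Six quantities can be laid side by side: the distances of the two forming bonds and the charges on the four carbons at their ends. The two paths are about the same in the C1-C8 distance, the C9-C5 distance, the charge on C1, the charge on C9, the charge on C8 and the charge on C5, all at the transition state.

Now the far end of each path, the two products that differ in their drawn configuration at C5. How do their reaction energies compare? The reaction energy in electronic energy between the separate, relaxed molecules of the two sides at ωB97M-V/def2-TZVP//B3LYP-D3(BJ)/def2-SVP in the gas phase on the exo path, -49.2 kcal/mol, and that on the endo path, -49.2 kcal/mol, are about the same.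

One question remains. The level that supplied the geometries has barriers of its own, and the two paths can be read there as well. How do they stand on that scale? The barrier in electronic energy above the separated molecules at B3LYP-D3(BJ)/def2-SVP in the gas phase on the endo path, 8.1 kcal/mol, is lower than that on the exo path, 9.3 kcal/mol.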